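Student: In `[H]/N=[CH:6]/[C@H:1](C)[C:8](N)=[O:3]>>[H]/N=[CH:6]/[O:3]/[C:8](N)=[CH:1]/C`, how does the carbon group get from C1 to O3, and how high is the climb?

Tutor: Start with what the drawing shows. In the reactant `[H]/N=[CH:6]/[C@H:1](C)[C:8](N)=[O:3]` the atom C1 carries a methyl group, one hydrogen, the imine carbon C6 and the amide carbon C8. C8 bears an amino group and is doubly bonded to O3. C6 is the carbon of an imine group and has one hydrogen of its own. In the product `[H]/N=[CH:6]/[O:3]/[C:8](N)=[CH:1]/C` the imine carbon sits on oxygen. The bond C1-C6 breaks and the bond C6-O3 forms. Within the amide part, C8-O3 drops to a single bond and C1-C8 rises to a double bond. The reacting atoms C1, C8, O3 and C6 form a ring of four atoms at the transition state.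

What would one expect from these structures alone? A forecaster reasoned that a migrating carbon in such a four-atom arrangement could not keep good overlap with both ends at once, so it expected an electronically poor transition state and a high barrier. The forecaster thought that the amino group stabilises the amide, so that the product should lie above the reactant. The forecaster argued that the new carbon-oxygen bond would be weaker than the carbon-carbon bond given up. From both arguments it expected a late transition state, with the breaking of the old bond running ahead of the making of the new one. The forecaster pictured the group sliding across in a single motion through one saddle, and it expected no intermediate and no hidden second stage.

Now walk along the path. Two conventions are needed for that: energies are given in electronic energy at B3LYP-D3(BJ)/def2-SVP in the gas phase, unless something else is named, and a barrier is counted from the minimum at the reactant end of the path; and by bond order is meant the Wiberg bond order in the IAO basis.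

Look at the top of the path and ask where C6 stands between the carbon and the oxygen. The calculation finds that at 46% of the stretch of the path in which the bonds change the electronic energy at B3LYP-D3(BJ)/def2-SVP in the gas phase is 73.3 kcal/mol above the minimum at the reactant end of the path, with C6-O3 at 1.66 Å (bond order 0.59), C1-C6 at 2.04 Å (0.42). Where is the saddle? The transition state lies at 46% of the stretch of the path in which the bonds change. There, at the transition state, C1-C6 and C6-O3 are about equally far along.

On the height of the climb, the path's own level yields a 73.3 kcal/mol barrier in electronic energy above the minimum at the reactant end of the path at B3LYP-D3(BJ)/def2-SVP in the gas phase. A single-point energy on the same geometry comes out as a 74.2 kcal/mol barrier in electronic energy above the minimum at the reactant end of the path at ωB97M-V/def2-TZVP//B3LYP-D3(BJ)/def2-SVP in the gas phase. The blind forecast of 50.0 kcal/mol for the barrier in electronic energy above the minimum at the reactant end of the path at B3LYP-D3(BJ)/def2-SVP in the gas phase was 23.3 kcal/mol too low.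

As to the place of the saddle, the blind forecast that the transition state would be late does not hold: judged by how far the bond changes have come, the transition state is central.

Next, go beyond the saddle toward the product end and look again at the same two distances around C6. In the computed path, at 75% of the stretch of the path in which the bonds change the electronic energy at B3LYP-D3(BJ)/def2-SVP in the gas phase is 54.4 kcal/mol above the minimum at the reactant end of the path, with C6-O3 at 1.42 Å (bond order 0.91), C1-C6 at 2.40 Å (0.06).

Two questions remain. The sequence of the two bonds: the blind forecast that C1-C6 would change before C6-O3 along the path stays open: the calculation does not settle it. And for the number of stages, the forecast that the path would run in one stage holds: along the path the bonds change in one stage.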